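In `CO[C:7](=[CH2:1])[N-:5][N+:2]#[C:3]C(F)(F)F>>CO[C:7]1=[N:5][N:2]=[C:3](C(F)(F)F)[CH2:1]1`, the left side carries a trifluoromethyl group on C3 and a methoxy group on C7. The chain runs from C1 through C7, N5 and N2 to C3, so its two ends are C3 and C1, a methylene end bonded to C7. The trifluoromethyl group sits on one end of the chain, and the methoxy group on the atom next to the other end. N2 bears a formal positive charge and N5 a formal negative charge.

Which bonds must change? C3-C1 forms, and this closes a five-membered ring of C1, C7, N5, N2 and C3. As drawn, N5-C7 rises to a double bond, C7-C1 drops to a single bond, and C3-N2 goes from triple to double. The right side shows neither formal charge. The step drawn here, read from left to right, is a 1,5-electrocyclisation of an N-vinyl nitrile imine.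

Where does the geometry come from? The saddle point of this step and the minima on both sides were optimised at B3LYP-D3(BJ)/def2-SVP in gas phase, and every other level here is a single point on those geometries. Unless something else is named, barriers are counted from the reactant at its lowest located minimum and given in electronic energy, in the gas phase, at B3LYP-D3(BJ)/def2-SVP.

What does going from the geometry's own level to each of the others do to the barrier? Taking one functional after another, set against B3LYP-D3(BJ)/def2-SVP, B3LYP/6-31G(d)//B3LYP-D3(BJ)/def2-SVP moves the barrier, counted from the reactant at its lowest located minimum, by 0.6 kcal/mol: the two values count as about the same; both barriers are in electronic energy in the gas phase. Next, set against B3LYP-D3(BJ)/def2-SVP, B3LYP-D3(BJ)/6-31G(d)//B3LYP-D3(BJ)/def2-SVP lowers the barrier, counted from the reactant at its lowest located minimum, by 1.9 kcal/mol; both barriers are in electronic energy in the gas phase. Then, set against B3LYP-D3(BJ)/def2-SVP, M06-2X/6-311+G(d,p)//B3LYP-D3(BJ)/def2-SVP moves the barrier, counted from the reactant at its lowest located minimum, by 0.8 kcal/mol: the two values count as about the same; both barriers are in electronic energy in the gas phase. Further, set against B3LYP-D3(BJ)/def2-SVP, M06-2X/6-31G(d)//B3LYP-D3(BJ)/def2-SVP moves the barrier, counted from the reactant at its lowest located minimum, by 0.2 kcal/mol: the two values count as about the same; both barriers are in electronic energy in the gas phase. Finally, set against B3LYP-D3(BJ)/def2-SVP, PBE0-D3(BJ)/def2-TZVP//B3LYP-D3(BJ)/def2-SVP moves the barrier, counted from the reactant at its lowest located minimum, by 0.3 kcal/mol: the two values count as about the same; both barriers are in electronic energy in the gas phase.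

How high, then, is the barrier at each level? On the geometries optimised at B3LYP-D3(BJ)/def2-SVP, the saddle point's and those of the minima on both sides, the barrier in electronic energy above the reactant at its lowest located minimum in the gas phase comes to 16.0 kcal/mol at B3LYP-D3(BJ)/def2-SVP, 15.4 kcal/mol at B3LYP/6-31G(d), 14.1 kcal/mol at B3LYP-D3(BJ)/6-31G(d), 16.8 kcal/mol at M06-2X/6-311+G(d,p), 15.8 kcal/mol at M06-2X/6-31G(d) and 16.3 kcal/mol at PBE0-D3(BJ)/def2-TZVP.

What of the energy between the open chain and the ring? The step has a reaction energy that comes to -47.3 kcal/mol in electronic energy between the reactant and the product, each at its lowest located minimum at B3LYP-D3(BJ)/def2-SVP in the gas phase. Beside it stands a reaction energy that comes to -50.2 kcal/mol in electronic energy between the reactant and the product, each at its lowest located minimum at B3LYP/6-31G(d)//B3LYP-D3(BJ)/def2-SVP in the gas phase. The next entry is a reaction energy that comes to -51.3 kcal/mol in electronic energy between the reactant and the product, each at its lowest located minimum at B3LYP-D3(BJ)/6-31G(d)//B3LYP-D3(BJ)/def2-SVP in the gas phase. Then comes a reaction energy that comes to -56.2 kcal/mol in electronic energy between the reactant and the product, each at its lowest located minimum at M06-2X/6-311+G(d,p)//B3LYP-D3(BJ)/def2-SVP in the gas phase. After it stands a reaction energy that comes to -58.0 kcal/mol in electronic energy between the reactant and the product, each at its lowest located minimum at M06-2X/6-31G(d)//B3LYP-D3(BJ)/def2-SVP in the gas phase. The remaining value is a reaction energy that comes to -53.3 kcal/mol in electronic energy between the reactant and the product, each at its lowest located minimum at PBE0-D3(BJ)/def2-TZVP//B3LYP-D3(BJ)/def2-SVP in the gas phase.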